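The reaction as drawn, `ClC(Cl)(Cl)[C:2](=[NH:4])[O:7][CH2:8]/[CH:1]=[CH:6]/Cl>>ClC(Cl)(Cl)[C:2]([NH:4][C@@H:6](Cl)[CH:1]=[CH2:8])=[O:7]`, places a trichloromethyl group on C2 and a chlorine on C6. C2 is also bonded to O7 and double-bonded to N4, which bears one hydrogen. O7 is bonded to the methylene carbon C8, C8 to C1, and C1 by a double bond to C6.

As drawn, from left to right, this step is a [3,3]-sigmatropic rearrangement of an allylic imidate to an amide (the Overman type).

As drawn, N4-C6 forms and O7-C8 breaks. C2-O7 rises to a double bond and C8-C1 rises to a double bond, while N4-C2 drops to a single bond and C1-C6 drops to a single bond.

The forecaster reasoned that the trichloromethyl group would pull electron density from C2 and make O7 a better leaving oxygen. That should stretch O7-C8 early. The forecaster thought that the chlorine on C6 could donate a lone pair to positive character on the allylic fragment. It reasoned that the same chlorine would delay N4-C6 at the carbon that N4 must approach. The forecaster concluded that O7-C8 would change before N4-C6. It also expected the two bonds to stay coupled in one event, with a single transition state and no intermediate, in one stage. The forecaster argued that trading the imine for a carbonyl would make the step quite exothermic. It concluded that the transition state should be central. The forecaster judged that the step would need heating, and it guessed its barrier from that.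

Throughout, by bond order is meant the Wiberg bond order in the IAO basis. The setting, unless another is named: electronic energy, B3LYP-D3(BJ)/def2-SVP, the gas phase, with a barrier measured from the minimum at the reactant end of the path.

For N4-C6 and O7-C8, at 25% of the stretch of the path in which the bonds change, the electronic energy at B3LYP-D3(BJ)/def2-SVP in the gas phase is 28.8 kcal/mol above the minimum at the reactant end of the path, with N4-C6 at 2.33 Å (bond order 0.15), O7-C8 at 1.84 Å (0.55).

In the calculation the reacting atoms form a ring of six atoms at the transition state, in the chair shape. Where on the path does that transition state lie? 39% of the stretch of the path in which the bonds change lies before the transition state.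

The height of the transition state comes out as a barrier of 37.3 kcal/mol at ωB97M-V/def2-TZVP//B3LYP-D3(BJ)/def2-SVP in the gas phase, in electronic energy, above the minimum at the reactant end of the path. The second figure for the same saddle point is a barrier of 31.2 kcal/mol at B3LYP-D3(BJ)/def2-SVP in the gas phase, in electronic energy, above the minimum at the reactant end of the path. The blind forecast of 28.0 kcal/mol for the barrier in electronic energy above the minimum at the reactant end of the path at B3LYP-D3(BJ)/def2-SVP in the gas phase turned out 3.2 kcal/mol too low.

On the position of the saddle point, the blind forecast that the transition state would be central holds: the two forming and breaking bonds have made 44% of their change in bond order at the transition state, on average: by that measure (under 40% early, over 60% late) it is central; where it lies on the way, in per cent of the stretch, is another measure.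

Do the two drawn bonds change together or one after the other? The blind forecast that O7-C8 would change before N4-C6 along the path holds: along the path O7-C8 changes before N4-C6. In the computed path, O7-C8 reaches half of its change at 33% of the stretch of the path in which the bonds change, and N4-C6 reaches half of its change at 55% of that stretch. At the transition state, N4-C6 is less advanced than O7-C8.

Concerning the course of the path, the blind forecast that the path would run in one stage holds: along the path the bonds change in one stage.

For O7-C8 and N4-C6 once more, at 49% of the stretch of the path in which the bonds change, the electronic energy at B3LYP-D3(BJ)/def2-SVP in the gas phase is 30.0 kcal/mol above the minimum at the reactant end of the path, with N4-C6 at 2.09 Å (bond order 0.43), O7-C8 at 2.10 Å (0.24).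

At 49% of that stretch the path is not yet at its end: the energy there lies 47.4 kcal/mol above the minimum at the product end of the path. The step has a -17.4 kcal/mol reaction energy at B3LYP-D3(BJ)/def2-SVP in the gas phase, in electronic energy, between the minima at the two ends of the path.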